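`O=c1o[cH:2][cH:5][cH:4][c:7]1C(F)(F)F.CS[C:6]#[CH:9]>>CS[C:6]1=[CH:9][C@H:2]2OC(=O)[C@:7]1(C(F)(F)F)[CH:4]=[CH:5]2`

`O=c1o[cH:2][cH:5][cH:4][c:7]1C(F)(F)F.[CH:6]#[CH:9]>>O=C1O[C@H:2]2[CH:5]=[CH:4][C@:7]1(C(F)(F)F)[CH:6]=[CH:9]2`

Read from left to right, both reactions drawn here are of one class: each is a Diels-Alder reaction of a 2-pyrone with an alkyne.

Single change between the two: the methylthio member carries a methylthio group on C6 of the alkyne, and the hydrogen member carries a hydrogen there. The pyrone is the same molecule in both. It is a six-membered ring of five carbons and one oxygen, with a carbonyl carbon beside the ring oxygen. Note to self on the labels: starting from the ring oxygen and heading away from the carbonyl carbon, the ring runs C2, C5, C4, C7. C7 closes back to the carbonyl carbon and bears a trifluoromethyl group. The alkyne is the triple bond C6-C9, with a hydrogen on C9 in both members.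

In both reactions C7-C6 forms and C2-C9 forms; the drawing marks no bond as breaking. Inside the pyrone ring, C7-C4 and C5-C2 drop to single bonds and C4-C5 rises to a double bond. C6-C9 drops from triple to double. The varied group stands directly on a reacting atom: C6 gains a bond to C7, the carbon holding the trifluoromethyl group. C9 bonds to C2, the carbon attached to the ring oxygen.

The products are bridged bicyclic lactones with C2 and C7 as bridgeheads. Three two-atom bridges link them: the ring oxygen with the carbonyl carbon, then C4-C5, then C6-C9. In the methylthio member's product the methylthio group stays on C6, next to C7.

Both members' barriers are counted from the separated molecules; all barriers here are electronic energies from one level, B3LYP-D3(BJ)/def2-SVP; two barriers that lie 1.0 kcal/mol or less apart count as too close to call; no structure is optimised anew in the solvent model: the geometries are the gas-phase ones. In the gas phase the barrier is 14.7 kcal/mol for the methylthio member and 17.9 kcal/mol for the hydrogen member; the methylthio member's is the lower by 3.2 kcal/mol. The methylthio member's barrier stands at 15.8 kcal/mol and the hydrogen member's at 19.5 kcal/mol in a conductor-like polarizable continuum model of acetonitrile; between the two lies a gap of 3.7 kcal/mol, the methylthio member being the lower. From the gas phase to the conductor-like model of acetonitrile the methylthio member's barrier moves by +1.1 kcal/mol and the hydrogen member's by +1.6 kcal/mol; the gap, the hydrogen member's barrier less the methylthio member's, goes from +3.2 kcal/mol to +3.7 kcal/mol: a move of 0.5 kcal/mol. For the 533 pairs counted in this class, which 315 reactions make up, a single barrier moves by a median of 1.2 kcal/mol, the gap of a pair by a median of 0.5 kcal/mol, signs left aside; eight of ten gaps keep within 0.9 kcal/mol; of the 344 pairs whose gap is called in the gas phase, the order is kept in the conductor-like model of acetonitrile by 308, turned round by none and too close to call for 36; the count holds this pair too. Should a further pair of this class come up, carry the gap over from the gas phase to the conductor-like model of acetonitrile unchanged and allow 0.9 kcal/mol, which covers eight cases of ten; a single barrier is another matter: its median move, 1.2 kcal/mol, is at least twice the gap's, 0.5 kcal/mol; none of these numbers says how accurate the continuum model is. This pair's own move of the gap, 0.5 kcal/mol, lies within the 0.9 kcal/mol of eight in ten; the methylthio member has the lower barrier in the gas phase and in the conductor-like model of acetonitrile alike: the order holds.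

How often such an estimate holds was counted on some computed cases of the class; for further cases it may hold less often.

On the same geometries the more reliable ωB97M-V/def2-TZVP gives gas-phase barriers of 23.2 kcal/mol for the methylthio member and 22.2 kcal/mol for the hydrogen member. By those values the two barriers are too close to rank. In acetonitrile, by the same solvent shifts as above, they become 24.3 kcal/mol for the methylthio member and 23.8 kcal/mol for the hydrogen member, so there the two barriers are too close to rank.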